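The question is what this step does to its bonds and how its barrier stands among the steps of its class. The step as drawn is `[H]/N=[C:5](\C)[NH:9]N[CH:4]=[O:8]>>[H]/N=[C:5](\C)[O:8][CH:4]1N[NH:9]1`: the reacting atoms are the formyl carbon C4 with its oxygen O8, and the amidine carbon C5 with its neighbour N9. By its class are meant the steps of two public data sets, computed anew, that share its pattern of bonds formed, broken and changed in order between the same elements.

The reactant is an open chain with no ring. C5 carries a methyl group and a doubly bonded imine nitrogen with its hydrogen, and a single bond joins C5 to N9. N9 bears one hydrogen and is bonded to a second nitrogen, which also bears one hydrogen. That second nitrogen has no label, and its bonds to N9 and to C4 stay in place through the step. C4 bears one hydrogen, a double bond to O8 and the bond to the unlabelled nitrogen, and O8 stands at the end of the chain.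

Four bonds change. N9-C5 breaks. C5-O8 forms, and N9-C4 forms. C4-O8 drops to a single bond. The methyl group and the imine nitrogen stay on C5, the hydrogen stays on C4, and N9 keeps its hydrogen. At the saddle point C4, O8, C5 and N9 form a ring of four atoms.

The product, `[H]/N=[C:5](\C)[O:8][CH:4]1N[NH:9]1`, has a new three-membered ring of C4, N9 and the unlabelled nitrogen. C4 now bears O8 and its hydrogen beside the two ring nitrogens, and C5 now bears O8 in place of N9.

Counted from the minimum at the reactant end of the path: electronic energies, gas phase, geometries from B3LYP-D3(BJ)/def2-SVP throughout. This step's barrier reads 85.7 kcal/mol at B3LYP/def2-SVP and 85.0 kcal/mol at B3LYP-D3(BJ)/def2-SVP, a move by -0.7 kcal/mol. For that change the class's median is -0.3 kcal/mol over 96 steps computed alike; eight of ten lie between -1.0 kcal/mol and +0.2 kcal/mol; this step lies inside that span. A small median move, -0.3 kcal/mol: what counts on a next step of this class computed alike is the allowance, 0.7 kcal/mol around the barrier at B3LYP/def2-SVP with the median added: it held in eight of ten or more of these steps. For this step the sum is 85.4 kcal/mol and the barrier at B3LYP-D3(BJ)/def2-SVP 85.0 kcal/mol: 0.4 kcal/mol apart, within the allowance; taken as it is, the barrier at B3LYP/def2-SVP misses that at B3LYP-D3(BJ)/def2-SVP by 0.7 kcal/mol; this step is one of the 96 steps counted.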